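Start at the reactant end of the path, before any bond has started to change, with the reaction as drawn: `[CH:9]#[N+:6][CH2-:5].C[C:1]#[C:8]c1ccoc1>>C[C:1]1=[C:8](c2ccoc2)[CH2:5][N:6]=[CH:9]1`. As drawn, from left to right, this step is a 1,3-dipolar cycloaddition of a nitrile ylide to an alkyne.

Take the two partners on the left one at a time. One of them is `[CH:9]#[N+:6][CH2-:5]`. You see that C9 carries one hydrogen and is joined by a triple bond to N6, which bears the formal positive charge. N6 is joined in turn to C5, a methylene end that bears the formal negative charge. The other partner is `C[C:1]#[C:8]c1ccoc1`. Here C1 and C8 are the two alkyne carbons: C1 carries a methyl group, and C8 carries a furan ring. So you have a chain of three atoms, C9, N6 and C5, on one side, and a pair of atoms, C1 and C8, on the other.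

Now read the right-hand side, `C[C:1]1=[C:8](c2ccoc2)[CH2:5][N:6]=[CH:9]1`. Two bonds form, C9-C1 and C5-C8. C1-C8 is drawn triple on the left and double on the right. The methyl group stays on C1, and the furan ring stays on C8. C5 is drawn as a methylene group between C8 and N6, and C9 keeps its hydrogen and is drawn with a double bond to N6. The product is drawn as a neutral molecule. It holds a new five-membered ring.

With the structures in front of you, turn to the path. Now to the energies: energies are given in electronic energy at B3LYP-D3(BJ)/def2-SVP in the gas phase, unless something else is named, and a barrier is counted from the complex of the two partners. And for the bonds, the bond orders are of Wiberg's kind, in the IAO basis.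

How far apart are C9 and C1, and C5 and C8, at the start of the stretch in which the bonds change? In the calculation, 1% into the stretch of the path in which the bonds change, the electronic energy at B3LYP-D3(BJ)/def2-SVP in the gas phase stands at 9.6 kcal/mol above the complex of the two partners; C9-C1 is 2.68 Å long (bond order 0.07), C5-C8 is 2.76 Å long (0.05).

Where does the transition state lie? The transition state lies at 26% of the stretch of the path in which the bonds change. And how high is it? The calculation finds a 14.2 kcal/mol barrier in electronic energy above the complex of the two partners at B3LYP-D3(BJ)/def2-SVP in the gas phase. Beside it stands a 15.3 kcal/mol barrier in electronic energy above the complex of the two partners at ωB97M-V/def2-TZVP//B3LYP-D3(BJ)/def2-SVP in the gas phase.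

How far have the two forming bonds come at that transition state? The two forming bonds have made 20% of their change in bond order at the transition state, on average: by that measure (under 40% early, over 60% late) it is early; where it lies on the way, in per cent of the stretch, is another measure. The path runs in one stage.

And what do C9-C1 and C5-C8 look like further along the stretch? 74% into the stretch of the path in which the bonds change, the electronic energy at B3LYP-D3(BJ)/def2-SVP in the gas phase stands at 31.0 kcal/mol below the complex of the two partners; C9-C1 is 1.79 Å long (bond order 0.87), C5-C8 is 1.95 Å long (0.78). At 74% of that stretch the path is not yet at its end: the energy there lies 55.1 kcal/mol above the minimum at the product end of the path. The step as a whole has a -86.1 kcal/mol reaction energy in electronic energy between the minima at the two ends of the path at B3LYP-D3(BJ)/def2-SVP in the gas phase.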